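`CC[C:6]1([C:7](=O)[N:9]=[N+:5]=[N-:1])CCCC1>>CC[C:6]1([N:9]=[C:7]=O)CCCC1.[N:5]#[N:1]`

`COC(=O)[C:6]1([C:7](=O)[N:9]=[N+:5]=[N-:1])CCCC1>>COC(=O)[C:6]1([N:9]=[C:7]=O)CCCC1.[N:5]#[N:1]`

One class holds both reactions shown: taken from left to right as drawn, either one is a Curtius rearrangement.

Both reactions share one reacting core: C6, a member of a five-membered carbocycle, bears the carbonyl carbon C7, and C7 bears the azide chain N9, N5, N1. On the left-hand side of each reaction stands this single molecule, with its carbonyl azide group on C6. On the right-hand side stand two molecules: an isocyanate, in which C6 bears the chain N9, C7 and the oxygen, and molecular nitrogen, made of N5 and N1. The right-hand side has a bond that the left-hand side lacks, C6-N9, which forms. C6-C7 breaks, and N9-N5 breaks. C7-N9 is drawn single on the left-hand side and double on the right-hand side; N5-N1 is drawn double on the left-hand side and triple on the right-hand side. The one group that is changed is the further substituent on C6: the ethyl member has an ethyl group there, the methoxycarbonyl member a methoxycarbonyl group, bound to C6 through its carbonyl carbon. On each side of each reaction that group stands directly on C6, an atom whose bonds change, and its own atoms carry no label.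

A difference of 1.0 kcal/mol or less is too close to call; above that, the lower reaction energy is the more negative or less positive one; one definition serves both members: right-hand side less left-hand side, taken between the separate, relaxed molecules of the two sides; the reaction energies compared are electronic ones, from the single level B3LYP-D3(BJ)/def2-SVP; structures are not part of the comparison: reactants and products are the gas-phase ones in both media. The reaction energies in the gas phase are -45.8 kcal/mol (the ethyl member) and -44.6 kcal/mol (the methoxycarbonyl member); the ethyl member's reaction energy is the lower of the two, by 1.2 kcal/mol. In a conductor-like polarizable continuum model of acetonitrile, -45.5 kcal/mol is computed as the reaction energy of the ethyl member, -44.6 kcal/mol as that of the methoxycarbonyl member: too close to call, the difference being 0.9 kcal/mol. On paper, the methoxycarbonyl member's reaction forwards and the ethyl member's backwards add up to an exchange, whose energy is the methoxycarbonyl member's reaction energy less the ethyl member's. Putting the conductor-like model of acetonitrile in place of the gas phase shifts the ethyl member's reaction energy by +0.3 kcal/mol and the methoxycarbonyl member's by 0.0 kcal/mol; with its sign, the difference is +1.2 kcal/mol before and +0.9 kcal/mol after the change, 0.3 kcal/mol apart. The count for this class covers 297 pairs built from 203 reactions: a pair's difference changes by a median of 0.4 kcal/mol, against 0.6 kcal/mol for a reaction energy alone, both as sizes; in eight pairs out of ten the change is 0.9 kcal/mol or less; for the 148 pairs that can be ranked in the gas phase, the ranking in the conductor-like model of acetonitrile is the same in 124, reversed in none and too close to call in 24; that count includes this pair. Looking ahead to the next pair of this class, the difference in the gas phase is kept as the estimate in the conductor-like model of acetonitrile, with 0.9 kcal/mol either way covering eight cases out of ten; the ranking is kept in 124 of 148 ranked pairs; for a single reaction energy the median shift is 0.6 kcal/mol, above the difference's 0.4 kcal/mol yet under two times that; the accuracy of the continuum model is not what these counts test. Carried over unchanged, this pair's difference would be off by 0.3 kcal/mol, within the 0.9 kcal/mol allowed; and a ranking is possible in the gas phase (the ethyl member lower) but not in the conductor-like model of acetonitrile.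

How often such an estimate holds was counted on some computed cases of the class; for further cases it may hold less often.

The gas-phase reaction energies are better taken from ωB97M-V/def2-TZVP, which on the same geometries gives -55.3 kcal/mol for the ethyl member and -54.4 kcal/mol for the methoxycarbonyl member.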